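What does this ring do in the step drawn, and how high is its barrier?

Start with the drawing, `C[c:1]1[n:8][n:2](-c2c(F)c(F)c(F)c(F)c2F)[c:9](=O)[o:7]1>>C[C:1]#[N+:8][N-:2]c1c(F)c(F)c(F)c(F)c1F.O=[C:9]=[O:7]`, and look at which groups sit on the atoms that react. The step drawn here, read from left to right, is a loss of carbon dioxide from a 1,3,4-oxadiazol-2(3H)-one to a nitrile imine.

The reactant `C[c:1]1[n:8][n:2](-c2c(F)c(F)c(F)c(F)c2F)[c:9](=O)[o:7]1` has a five-membered ring made of two carbons, two nitrogens and one oxygen. Going round it, C1 is bonded to N8, N8 to N2, N2 to C9, C9 to O7, and O7 back to C1. C1 carries a methyl group and, as drawn, a double bond to N8. N2 carries a pentafluorophenyl group, a benzene ring with fluorine on each of its five free positions. C9 carries a carbonyl oxygen outside the ring. O7 and N8 carry nothing beyond their two ring neighbours.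

Now read across the arrow. Two ring bonds break, C1-O7 and N2-C9. Cutting both splits the ring into two fragments: a chain of C1, N8 and N2, and the pair C9 and O7. Every bond in the two products already joined the same two atoms in the ring, so the step makes no link between atoms that were apart.

The fragment with C9 and O7 keeps the carbonyl oxygen and leaves as carbon dioxide, `O=[C:9]=[O:7]`, in which C9-O7 rises to a double bond. The other fragment is the open chain `C[C:1]#[N+:8][N-:2]c1c(F)c(F)c(F)c(F)c1F`: C1-N8 rises to a triple bond, N8 bears a formal positive charge, and N2 bears a formal negative charge and the pentafluorophenyl group.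

Barriers from the reactant at its lowest located minimum, in electronic energy, in the gas phase, on geometries optimised at B3LYP-D3(BJ)/def2-SVP. From B3LYP/def2-SVP to B3LYP-D3(BJ)/def2-SVP this step's barrier goes from 51.0 kcal/mol to 50.9 kcal/mol: by -0.1 kcal/mol. That move has a median of +0.1 kcal/mol in its class (54 steps computed alike) and runs from -0.1 kcal/mol to +0.2 kcal/mol in eight of ten: this step lies at the lower edge of that span. A small median move, +0.1 kcal/mol: what counts on a next step of this class computed alike is the allowance, 0.2 kcal/mol around the barrier at B3LYP/def2-SVP with the median added: it held in eight of ten or more of these steps. This step's own sum, 51.1 kcal/mol, misses its barrier at B3LYP-D3(BJ)/def2-SVP by 0.2 kcal/mol: within the allowance; taken as it is, the barrier at B3LYP/def2-SVP misses that at B3LYP-D3(BJ)/def2-SVP by 0.1 kcal/mol; this step is one of the 54 steps counted.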